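Student: How does this double hydrogen transfer run, and where along its path do the bonds change?

Start with the drawing. The whole step is `O[CH2:9][NH2:5].C/[N:4]=[N:3]/N>>[H]/[N:5]=[CH:9]/O.C[NH:4][NH:3]N`. In `O[CH2:9][NH2:5]` the carbon C9 carries a hydroxyl group, the hydrogen H9 and the nitrogen N5, and N5 carries H5. In `C/[N:4]=[N:3]/N` the nitrogen N4 bears a methyl group and is doubly bonded to N3, which bears an amino group. Four bonds to hydrogen are at stake. C9-H9 breaks and H9-N3 forms. N5-H5 breaks and H5-N4 forms. In the drawn products C9-N5 rises to a double bond and N3-N4 drops to a single bond. The atoms C9, H9, N3, N4, H5 and N5 make up a ring of six atoms at the transition state.

What would one expect from the structures alone? The forecaster reasoned that the hydroxyl group and the lone pair of N5 push electron density toward C9, and it reasoned that H9 would therefore leave with hydride character. The forecaster thought that the amino group makes the methyl-bearing nitrogen the more basic end of the double bond. It expected the proton H5 to move with little cost, so that the new bond to N4 should develop before the new bond to N3. The forecaster argued that both partners are neutral and that the energies of the two sides should lie close, so the transition state would sit in the middle of the path. It pictured both transfers inside a single stage, and it expected no intermediate in between. For the barrier the forecaster reasoned that both partners would have to distort and that a bond from carbon to hydrogen would be partly broken.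

Now walk along the path. Two conventions are needed: energies are given in electronic energy at B3LYP-D3(BJ)/def2-SVP in the gas phase, unless something else is named, and a barrier is counted from the complex of the two partners; charges are IAO charges and bond orders are Wiberg bond orders in the IAO basis. Look at the reactant end of the stretch, at the two hydrogens and their four neighbours: at 3% of the stretch of the path in which the bonds change the electronic energy at B3LYP-D3(BJ)/def2-SVP in the gas phase is 15.3 kcal/mol above the complex of the two partners, with H9-N3 at 1.80 Å (bond order 0.07), H5-N4 at 1.76 Å (0.09), C9-H9 at 1.11 Å (0.86), N5-H5 at 1.03 Å (0.84). Next, ask where the top stands. The calculation places it so: the transition state lies at 50% of the stretch of the path in which the bonds change. On the position: the blind forecast that the transition state would be central holds: judged by how far the bond changes have come, the transition state is central. At that top the carbon side can be set against the nitrogen side, and the calculation finds that C9-H9 is further along than N5-H5 at the transition state. Within each transfer, at the transition state, C9-H9 and H9-N3 are about equally far along, and N5-H5 and H5-N4 are about equally far along at the transition state. On the sequence: the blind forecast that H5-N4 would change before H9-N3 along the path stays open: the calculation does not settle it.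

Then look at the same four bonds at the product end: at 100% of the stretch of the path in which the bonds change the electronic energy at B3LYP-D3(BJ)/def2-SVP in the gas phase is 18.8 kcal/mol above the complex of the two partners, with H9-N3 at 1.03 Å (bond order 0.88), H5-N4 at 1.03 Å (0.83), C9-H9 at 1.98 Å (0.03), N5-H5 at 1.78 Å (0.08). On the shape of the path: the blind forecast that the path would run in one stage holds: the path runs in one stage.

How high is the top? The calculation gives a barrier of 44.5 kcal/mol in electronic energy above the complex of the two partners at B3LYP-D3(BJ)/def2-SVP in the gas phase. On the same geometry the second method gives a barrier of 51.8 kcal/mol in electronic energy above the complex of the two partners at ωB97M-V/def2-TZVP//B3LYP-D3(BJ)/def2-SVP in the gas phase. On the height: the blind forecast of 27.0 kcal/mol for the barrier in electronic energy above the complex of the two partners at B3LYP-D3(BJ)/def2-SVP in the gas phase came out 17.5 kcal/mol too low.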